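`C=C[C:8](N)=[CH2:2].[H]/N=[N:9]\[NH2:1]`

Which bonds have to be made, and which broken? C8-N1 forms and C2-N9 forms, while N1-N9 breaks. The partners are `C=C[C:8](N)=[CH2:2]` and `[H]/N=[N:9]\[NH2:1]`, and the product is `[H]/N=[N:9]\[CH2:2][C:8](N)(C=C)[NH2:1]`. In the diene, C8 carries an amino group and a vinyl group, and C2 is the methylene end joined to it by a double bond. In the second molecule, N1 is the terminal amino nitrogen and N9 is its neighbour, doubly bonded to the remaining nitrogen. As drawn, the amino group N1 ends up on C8 and N9 ends up on C2, so the nitrogen chain is cut and its two parts are laid across the former double bond; C8-C2 drops to a single bond. At the saddle point the reacting atoms C8, C2, N9 and N1 form a ring of four atoms.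

What has to be known before any height is quoted? The convention, stated once: barriers are counted from the separated molecules; unless something else is named they are given in electronic energy, in the gas phase, at B3LYP-D3(BJ)/def2-SVP. The saddle point and the minima on both sides were optimised at that level, and every other level named below is a single point on those structures.

How much of the number belongs to the choice of level? One part can be asked about separately, namely the dispersion term. The answer from the calculation is that at B3LYP-D3(BJ)/def2-SVP, in electronic energy, the D3(BJ) dispersion term lowers the barrier, counted from the separated molecules, by 5.4 kcal/mol.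

What does leaving the geometry's own level do to the barrier? For the next level in the list, going from B3LYP-D3(BJ)/def2-SVP to M06-2X/def2-TZVP//B3LYP-D3(BJ)/def2-SVP, in electronic energy in the gas phase, raises the barrier, counted from the separated molecules, by 8.0 kcal/mol. For the remaining one, going from B3LYP-D3(BJ)/def2-SVP to ωB97M-V/def2-TZVP//B3LYP-D3(BJ)/def2-SVP, in electronic energy in the gas phase, raises the barrier, counted from the separated molecules, by 6.9 kcal/mol.

And how high does the saddle point stand, level by level, once all four are set side by side? Here the computed values come in one line: keeping the structures of the saddle point and of the minima on both sides as B3LYP-D3(BJ)/def2-SVP gave them, the barrier in electronic energy above the separated molecules in the gas phase is 54.8 kcal/mol at B3LYP-D3(BJ)/def2-SVP, 60.2 kcal/mol at B3LYP/def2-SVP, 62.8 kcal/mol at M06-2X/def2-TZVP and 61.7 kcal/mol at ωB97M-V/def2-TZVP.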